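Question: which bonds change in the step `Fc1cccc([C@@H:8]2[CH:1]=[CH:6][O:7]2)c1>>Fc1cccc(/[CH:8]=[CH:1]/[CH:6]=[O:7])c1`, and how high is its barrier?

C8 carries the one substituent of the reactant, an aryl ring with fluorine meta to the carbon bonded to C8, and beside that ring C8 holds one hydrogen, O7 and C1. C1 and C6 each hold one hydrogen and are joined by the double bond of the ring. O7 links C6 to C8, so the oxygen stands between an alkene carbon and a saturated benzylic carbon. These four atoms, C8, C1, C6 and O7, make up a four-membered ring, and C8 is the stereocentre of the reactant.

The product has no ring apart from the aryl ring: its atoms run in an open chain from the aryl ring through C8, C1 and C6 to O7, and the chain ends in an aldehyde. Reactant and product hold the same atoms, so the reaction is an isomerisation.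

Setting the two drawings side by side gives the changes bond by bond. O7 and C8 are bonded in the reactant and unbonded in the product, so O7-C8 breaks. O7 is singly bonded to C6 in the ring and is the carbonyl oxygen of the product, so O7-C6 rises to a double bond. C1-C8 is drawn single in the reactant and is the alkene of the product, so C1-C8 rises to a double bond. C6-C1 drops to a single bond. All four bonds of the ring change, the aryl ring and its fluorine stay as drawn, and every hydrogen stays on its carbon.

What remains is the height of the barrier to this ring opening. No structure was relaxed in a solvent: each number there rests on single points at the gas-phase geometries and is set against the gas phase; energies are electronic, at B3LYP-D3(BJ)/def2-SVP, the barrier counted from the minimum at the reactant end of the path; 0.5 kcal/mol or less counts as about the same. The calculation finds a barrier of 17.1 kcal/mol in the gas phase. Acetonitrile lowers the barrier by 1.6 kcal/mol in the conductor-like model and lowers it by 1.1 kcal/mol in SMD. Toluene lowers the barrier by 0.8 kcal/mol in the conductor-like model and lowers it by 0.6 kcal/mol in SMD. Acetonitrile leaves the barrier 0.8 kcal/mol below where toluene leaves it, both in the conductor-like model. By charge is meant the IAO charge. The labelled atoms are C8, C1, C6 and O7 of the four-membered ring as drawn, and at them O7-C8 breaks, O7-C6 and C1-C8 rise to double bonds, and C6-C1 drops to a single bond. At the transition state the labelled atoms bear 0.17 e more charge, signs aside, than at the reactant end of the path. Of every 100 steps computed alike whose labelled atoms bear over 0.10 e more charge, signs aside, at the transition state, acetonitrile in the conductor-like model lowers the barrier in 64, leaves it about the same in 20 and raises it in 16: this step is one of the 64 with the lower barrier; in SMD acetonitrile lowers this step's barrier.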